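`C[SiH:6](C)[O:3]/[C:8](C(F)(F)F)=[CH:2]\[C:1](C(F)F)=[O:7]>>C[SiH:6](C)[O:7]/[C:1](C(F)F)=[CH:2]\[C:8](C(F)(F)F)=[O:3]`

`COC[C:1](=[O:7])/[CH:2]=[C:8](/C(F)(F)F)[O:3][SiH:6](C)C>>COC/[C:1]([O:7][SiH:6](C)C)=[CH:2]/[C:8](C(F)(F)F)=[O:3]`

Read from left to right, both reactions drawn here are of one class: each is a 1,5-shift of a silyl group between the two oxygens of a silyl enol ether of a 1,3-dicarbonyl compound.

The core is common to both reactions. A dimethylsilyl group, silicon Si6 with two methyl groups and one hydrogen, sits on O3. O3 sits on C8, which also carries a trifluoromethyl group. C8 is double-bonded to C2, a carbon with one hydrogen, and C2 is joined to the ketone carbon C1, whose carbonyl oxygen is O7. A synthetic chemist reads this as a silyl enol ether at one end of a three-carbon backbone and a ketone at the other.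

In the difluoromethyl member and the methoxymethyl member alike, O7-Si6 forms and O3-Si6 breaks. In the same step, C8-O3 and C1-C2 each rise to a double bond, while C2-C8 and O7-C1 each drop to a single bond.

One group is changed, and it sits on C1. The difluoromethyl member has a carbon with two fluorines and one hydrogen there; the methoxymethyl member has a methylene carrying a methoxy group. C1 is bonded directly to O7, so the changed group stands on an atom next to the oxygen that takes up silicon.

Each product is again a silyl enol ether, with silicon on O7 and the carbon-carbon double bond between C1 and C2, and the changed group still on C1. C8 is now a ketone carbon, with O3 as its carbonyl oxygen.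

No structure is optimised anew for either level: the geometries are those of B3LYP-D3(BJ)/def2-SVP; the numbers compared are electronic energies in the gas phase; for either member a barrier is the height above the reactant at its lowest located minimum; a gap is called only where it is larger than 1.0 kcal/mol.

At B3LYP-D3(BJ)/def2-SVP the calculation gives 11.0 kcal/mol for the difluoromethyl member and 9.5 kcal/mol for the methoxymethyl member; the methoxymethyl member's is the lower by 1.5 kcal/mol.

The difluoromethyl member's barrier stands at 11.7 kcal/mol and the methoxymethyl member's at 9.7 kcal/mol at ωB97M-V/def2-TZVP: the two lie 2.0 kcal/mol apart, and the methoxymethyl member has the lower barrier.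

The difluoromethyl member's barrier moves by +0.7 kcal/mol from B3LYP-D3(BJ)/def2-SVP to ωB97M-V/def2-TZVP, the methoxymethyl member's by +0.2 kcal/mol; taken as the methoxymethyl member's barrier less the difluoromethyl member's, the gap is -1.5 kcal/mol at B3LYP-D3(BJ)/def2-SVP and -2.0 kcal/mol at ωB97M-V/def2-TZVP, a move of 0.5 kcal/mol.

For the 42 pairs counted in this class, which 51 reactions make up, the sizes of the moves have these medians: 0.3 kcal/mol for a barrier, 0.3 kcal/mol for a gap; for eight of ten gaps the move is 0.5 kcal/mol or less; the order that is called at B3LYP-D3(BJ)/def2-SVP, in 16 pairs, stands at ωB97M-V/def2-TZVP in 14, is turned round in none and is too close to call in 2; this pair is one of those counted.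

For a further pair of this class, the gap at ωB97M-V/def2-TZVP is usually found within 0.5 kcal/mol of the gap at B3LYP-D3(BJ)/def2-SVP; a barrier by itself moves by 0.3 kcal/mol in the median, no further than a gap (0.3 kcal/mol); the 0.5 kcal/mol comes from the spread of the gaps' moves and holds nothing of the error of either level.

Here the gap moves by 0.5 kcal/mol and so lies within the 0.5 kcal/mol that eight of ten keep; and the order stands: the lower barrier is the methoxymethyl member's at B3LYP-D3(BJ)/def2-SVP and at ωB97M-V/def2-TZVP.

How often such an estimate holds was counted on some computed cases of the class; for further cases it may hold less often.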